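`COc1cccc(/[CH:8]=[CH:5]/[CH2:4][SiH3:6])c1`

Bonds to make and break, by label: Si6-C8 and Si6-C4, in `COc1cccc(/[CH:8]=[CH:5]/[CH2:4][SiH3:6])c1>>COc1cccc([C@H:8]([CH:5]=[CH2:4])[SiH3:6])c1`. As drawn, from left to right, this step is a 1,3-silyl shift of an allylsilane.

The reactant has a chain of three carbons, C4, C5 and C8, attached to a benzene ring through C8. Note for myself: C8 is the carbon on the ring, and C4 is the carbon on silicon, so the two ends of the chain are easy to mix up. C8 carries the ring and one hydrogen. C5 carries one hydrogen and sits in the middle of the chain. C4 is a methylene carbon with two hydrogens. Si6 has four neighbours: three hydrogens and C4. The double bond of the chain lies between C5 and C8 and is drawn trans. The benzene ring also carries a methoxy group, meta to the ring carbon that holds C8. None of the ring atoms has a reaction label, and the ring and its methoxy group are drawn identically on both sides of the arrow.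

Now the changes. The Si6-C4 bond breaks. The new Si6-C8 bond forms. C4-C5 rises to a double bond, and C5-C8 drops to a single bond. Si6 keeps its three hydrogens, and each carbon of the chain keeps its own hydrogens.

New in the product: C8 is a stereocentre, drawn as one configuration, bearing the ring, one hydrogen, Si6 and C5, and the chain ends in a vinyl group with C4 as its methylene end.

B3LYP-D3(BJ)/def2-SVP, gas phase, for energies, geometries and harmonic frequencies alike; in this class one molecule passes through the saddle point, and both barriers count from the reactant at its lowest located minimum. The energy that vibrations keep at absolute zero, the zero-point energy, differs between starting point and saddle point: that difference is added. 48.2 kcal/mol in electronic energy, 47.1 kcal/mol with zero-point energy: a correction of -1.1 kcal/mol. Four in five of 145 counted reactions of the class show a correction from -1.3 kcal/mol to -0.9 kcal/mol, median -1.1 kcal/mol. A margin of 0.2 kcal/mol around the electronic barrier less 1.1 kcal/mol took in at least four in five of these reactions: keep it for a further reaction. For this reaction the median correction gives 47.1 kcal/mol, the computed barrier 47.1 kcal/mol: a gap of 0.0 kcal/mol, inside the margin.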